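How high is the barrier of this step, and what do its two changing bonds look like at the transition state? The structures come before any answer, and the reaction as drawn is `COc1cc2c(C)n[c:9]([O-:4])c(NC(=O)C(C)C)c2cc1OC.[CH3:2][Br:8]>>COc1cc2c(C)n[c:9]([O:4][CH3:2])c(NC(=O)C(C)C)c2cc1OC.[Br-:8]`. The drawing shows a displacement of halide from an alkyl halide by an aryloxide.

A careful reader begins with the drawing. On the left, the substrate has two fused six-membered rings, one of which holds a ring nitrogen, while the other carries two methoxy groups. C9 is bonded to that ring nitrogen and to O4, and O4 bears the negative charge. The ring carbon next to C9 carries an amide group through its nitrogen. In the bromomethane, C2 holds three hydrogens and Br8, and no other group sits on C2. On the right, O4 is bonded to both C9 and C2, and the negative charge stands on Br8.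

One bond has to form, O4-C2, and one has to break, C2-Br8. The drawing cannot tell us what has to be known next. How long are these two bonds at the saddle point? Do O4, C2 and Br8 lie on a line? Which partner gives up electrons?

Lengths need a reference. The bromomethane has C2-Br8 of length 1.97 Å in the path's first minimum. The saddle point shows 2.02 Å for O4-C2 and 2.39 Å for C2-Br8 in the transition state. The product has O4-C2 measuring 1.45 Å at the path's end.

And the line through the three atoms? The optimised structure has an angle O4-C2-Br8 of 176° in the transition state.

A distance alone does not say how much of a bond is present, and a second measure is needed. Here GFN2-xTB provided the Wiberg bond orders and the charges. The two reacting bonds carry an O4-C2 bond order of 0.34 in the transition structure and a C2-Br8 bond order of 0.56. What about the bond from the ring to O4, drawn single on both sides? It carries a C9-O4 bond order of 1.33.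

Which partner gives electrons? The substrate has given up charge at the transition state, and the bromomethane has taken up charge at the transition state.

That leaves the question of cost. Behind the energies and geometries stands OrbMol v2, a neural network potential. For the energies, gas-phase free energy (298 K, 1 atm, Grimme's treatment of low modes) is meant, counted from the separated molecules, if nothing else is said. This step has a barrier of 14.1 kcal/mol. The path began from a single initial conformer.

Where do the products lie? The computation gives a reaction energy that comes to -8.1 kcal/mol between the isolated, relaxed molecules of both sides. The potential stands in for ωB97M-V in def2-TZVPD.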